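Question: what does the calculation give for the step `c1cc([C:1]2=[CH:7][CH2:8][CH:5]=[CH:2][CH2:3]2)ccn1>>c1cc(-[c:1]2[cH:3][cH:2][cH:5][cH:8][cH:7]2)ccn1.[H][H]`, and what margin does it leave for a further step of its class?

In the reactant, `c1cc([C:1]2=[CH:7][CH2:8][CH:5]=[CH:2][CH2:3]2)ccn1`, a pyridine ring sits on C1, bonded through the ring carbon para to its nitrogen, and C1 is bonded directly to the reacting carbon C3. The products are `c1ccc(-c2ccncc2)cc1`, a phenylpyridine, and `[H][H]`, dihydrogen.

As drawn, from left to right, this step is a loss of dihydrogen from a cyclohexa-1,4-diene to an arene.

The reactant is a pyridyl-substituted cyclohexadiene, and its drawn double bonds are C7-C1 and C2-C5. The reacting carbons are the ring's two methylene carbons, which stand para to each other. C3 has C1 and C2 as its ring neighbours and carries H3 beside a second hydrogen. C8 has C7 and C5 as its ring neighbours and carries H8 beside a second hydrogen. The bonds H3-C3 and C8-H8 break, and H3-H8 is the new bond, the one bond of dihydrogen. On the product side, C3-C2, C3-C1, C5-C8 and C8-C7, drawn single in the diene, have gained double-bond character as bonds of the arene ring. C2-C5 and C7-C1 have given up part of their double-bond character in that same ring.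

Each reaction energy is taken between the separate, relaxed molecules of the two sides; both levels are run on one set of geometries, from B3LYP-D3(BJ)/def2-SVP; the comparison is of electronic energies in the gas phase. This step's reaction energy is -1.5 kcal/mol at B3LYP-D3(BJ)/def2-SVP and 0.8 kcal/mol at ωB97M-V/def2-TZVP: a shift of +2.3 kcal/mol; the two levels give the reaction energy opposite signs. Over 117 counted steps of this class, the median shift is +2.7 kcal/mol and eight of ten fall between +2.3 kcal/mol and +3.5 kcal/mol; this step, one of those counted, lies at the lower end of that span. For a further step of this class, the reaction energy at ωB97M-V/def2-TZVP is estimated as the one at B3LYP-D3(BJ)/def2-SVP plus 2.7 kcal/mol, usually to within 0.8 kcal/mol, as far as that span reaches from the median; the margin tells how well the one level can stand in for the other in this class, not how accurate either is. Worked on this step, -1.5 kcal/mol plus 2.7 kcal/mol makes 1.2 kcal/mol, against 0.8 kcal/mol at ωB97M-V/def2-TZVP, 0.4 kcal/mol away, inside the margin.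

How often such an estimate holds was counted on some computed cases of the class; for further cases it may hold less often.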